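Which bonds have to be made and broken in `C/C(OC(C)C)=[C:7]1\[CH2:1][C:3](=O)[O:2]1>>CC(OC(C)C)=[C:7]=[CH2:1].O=[C:3]=[O:2]`?

As drawn, from left to right, this step is a loss of carbon dioxide from a 4-alkylidene beta-lactone to an allene.

What is the reactant? `C/C(OC(C)C)=C1\CC(=O)O1` holds a four-membered ring of three carbons and one oxygen.

Which bonds are gone on the product side? Two bonds break: C1-C3 and O2-C7.

Which bonds are new on the product side? C1-C7 rises to a double bond, and C3-O2 rises to a double bond. Each of these pairs of atoms is joined by a single bond in the reactant, and no bond closes between atoms that stand apart there.

What sits at the reacting atoms? C7 carries a double bond to a carbon outside the ring, and that outer carbon bears a methyl group and an isopropoxy group. C1 is a methylene group. C3 bears the carbonyl oxygen.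

What are the two products? `[CH2:1]=[C:7]=C(C)OC(C)C` is the allene, with C1 as its methylene end and C7 as its middle carbon. `O=[C:3]=[O:2]` is carbon dioxide, with C3 as its carbon and O2 as one of its two oxygens; the other is the carbonyl oxygen of the reactant.

The geometries come from B3LYP-D3(BJ)/def2-SVP and stay the same at both levels; reaction energies are differences between the separate, relaxed molecules of the two sides; the energies are electronic, in the gas phase. The reaction energy of this step is -0.1 kcal/mol at B3LYP-D3(BJ)/def2-SVP, -6.4 kcal/mol at B3LYP-D3(BJ)/def2-TZVP; the shift is -6.3 kcal/mol. Among the 62 steps counted for this class, shifts run from -7.1 kcal/mol to -5.8 kcal/mol in eight cases of ten, with a median of -6.2 kcal/mol; among those counted, this step lies inside that span. With a further step of this class in hand, its reaction energy at B3LYP-D3(BJ)/def2-SVP less 6.2 kcal/mol stands for the one at B3LYP-D3(BJ)/def2-TZVP, usually to within 0.9 kcal/mol, as far as that span reaches from the median; such a margin covers the move from one level to the other and says nothing of the error left at the second. For this step the rule yields -0.1 kcal/mol less 6.2 kcal/mol, that is -6.3 kcal/mol, against -6.4 kcal/mol at B3LYP-D3(BJ)/def2-TZVP; the two values lie 0.1 kcal/mol apart, inside the margin; without the median shift the two values lie 6.3 kcal/mol apart.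

How often such an estimate holds was counted on some computed cases of the class; for further cases it may hold less often.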